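A: How high is the barrier for this step?

B: Begin with the drawing, an iron dihydride complex and a bicyclic ketone: `c1ccc(S[C@H]2C[C:4](=[O:3])[C@@H]3OC[C@H]2O3)cc1.[FeH2:9]<-1<-2(<-[C-]#[O+])<-[P:1](C(C)C)(CC[NH:8]1CC[P:6]2(C(C)C)C(C)C)C(C)C>>[FeH+:9]<-1<-2(<-[C-]#[O+])<-[P:6](C(C)C)(C(C)C)CC[NH:8]1CC[P:1]2(C(C)C)C(C)C.c1ccc(S[C@H]2C[C@@H:4]([O-:3])[C@@H]3OC[C@H]2O3)cc1`. In kind, the step is a hydride transfer from iron to a carbonyl carbon, which gives an ion pair. Arrows in the drawing mark ligands that give both electrons of the bond. A neural network potential named OrbMol v2 yielded the energies and structures. The ligands on Fe9 at the start include carbon monoxide and an amine pincer with two diisopropylphosphino arms. Fe9 also carries the hydrides H9a and H9b, and C4 of the ketone carries O3 and stands next to an acetal carbon. By the drawing, C4-H9b forms, and Fe9-H9b breaks. At the start the two drawn molecules form one complex.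

A: And the blind forecast?

B: The forecaster had the drawing, the kind of step, the method and a note on the starting form, and no number. It reasoned that H9a and H9b, lying opposite each other on the iron, pushed hard against one another, which left H9b unusually hydridic and made its loss a relief. It took the acceptor for a strained bicyclic ketone whose carbon C4 gained electrophilicity from the neighbouring acetal carbon and its oxygens, with some cost from the isopropyl groups on approach. It saw H8 on N8 as the key helper, polarising the carbonyl at the saddle and largely offsetting the cost of charge separation even in the gas phase. It looked for a low barrier from a starting complex held together at O3. It put the ion pair somewhat above the start, though not by much, thanks to the contact between opposite charges and the open metal site near the oxygen. It placed the saddle slightly late, with the new bond to H9b still long and Fe9-H9b stretched.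

A: What did the calculation find?

B: OrbMol v2 was fitted to ωB97M-V/def2-TZVPD; a small network taught at that level on like steps corrected the electronic energies. The complex was taken as a singlet throughout. Numbers mean gas-phase electronic energy, measured from the first minimum. The step has a 9.5 kcal/mol barrier. The start is one located arrangement of the partners, in one conformer, which need not be the lowest. On the barrier the forecaster offered 10.5 kcal/mol, which is 1.0 kcal/mol too high. The step ends 1.7 kcal/mol above its start. On the end minus the start the forecaster said 3.5 kcal/mol, which is 1.8 kcal/mol too high. The end faces a return barrier of 7.8 kcal/mol. Zero-point energy is missing from the electronic energies, while a hydrogen moves in this step.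

A: How far has H9b travelled at the transition state?

B: C4-H9b is 1.72 Å at the saddle point. For C4-H9b at the saddle the guess was 1.60 Å, 0.12 Å too short. At the transition state Fe9-H9b stands at 1.69 Å. On Fe9-H9b in the transition state the forecaster gave 1.68 Å, which is 0.01 Å too short. O3···H8 is 1.84 Å in the transition structure, and N8-H8 reads 1.03 Å at the saddle point. O3-C4 is 1.24 Å at the saddle point. Fe9-N8 comes to 2.08 Å in the transition state, and at the transition state Fe9-H9a reads 1.53 Å. At the saddle point Fe9-P1 stands at 2.21 Å, and Fe9-P6 reads 2.21 Å at the saddle point.

A: What holds the ion pair together?

B: H8 stays on N8, and at the end it holds O3 in an ion pair, and its own move was not followed. At the end H9b still bridges to Fe9, though the drawing shows no bond. No bond lengths are given for the start and the end, as too few were checked.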